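The question is what the drawing of `C[SiH:7](C)[O:1]/[CH:2]=[CH:9]\[CH:6]=[N:4]\c1ccc(C#N)cc1>>C[SiH:7](C)[N:4](c1ccc(C#N)cc1)/[CH:6]=[CH:9]\[CH:2]=[O:1]` demands, bond by bond and atom by atom.

The N4-Si7 bond has to be made and the O1-Si7 bond has to be broken. As drawn, from left to right, this step is a 1,5-shift of a silyl group from oxygen to nitrogen.

The reactant is an open chain of five atoms, O1, C2, C9, C6 and N4, with a silyl enol ether at one end and an imine at the other. O1 is singly bonded to Si7 and to C2, C2 is doubly bonded to C9, C9 is singly bonded to C6, and C6 is doubly bonded to N4. Si7 bears two methyl groups and one hydrogen atom. N4 bears a benzene ring, and the cyano group of that ring stands para to N4. C2, C9 and C6 each carry one hydrogen atom. C2 and C9 hold O1 and C6 cis to each other.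

On the product side, Si7 has passed from O1 to N4. N4 now has three single bonds: to Si7, to C6 and to the benzene ring. O1 is bonded to C2 alone, as the oxygen of an aldehyde group. N4-C6 drops to a single bond. C6-C9 rises to a double bond. C9-C2 drops to a single bond. C2-O1 rises to a double bond. The product is an enamine at its nitrogen end and an aldehyde at its oxygen end, and C6 and C9 hold N4 and C2 cis to each other.

By reaction energy is meant the difference between the reactant and the product, each at its lowest located minimum; the geometries come from B3LYP-D3(BJ)/def2-SVP and stay the same at both levels; the comparison is of electronic energies in the gas phase. The reaction energy of this step is 5.2 kcal/mol at M06-2X/def2-TZVP, 3.2 kcal/mol at ωB97M-V/def2-TZVP; the shift is -2.0 kcal/mol. For this class (66 counted steps), the median shift is -1.4 kcal/mol, with eight of ten between -2.1 kcal/mol and -0.7 kcal/mol; this step is among those counted and lies inside that span. As to a further step of the class, the reaction energy at ωB97M-V/def2-TZVP is estimated as the one at M06-2X/def2-TZVP less 1.4 kcal/mol, give or take 0.7 kcal/mol, that span's farthest reach from its median; the margin is on the shift between the two levels alone, not on how accurate either level is. This step by the rule: 5.2 kcal/mol less 1.4 kcal/mol comes to 3.8 kcal/mol; the value computed at ωB97M-V/def2-TZVP is 3.2 kcal/mol; the two values lie 0.6 kcal/mol apart, inside the margin.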